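The first thought on seeing the structures would be to ask what moves. The step as drawn is `C[C:9](=O)[O:1][NH:2][CH2:8][CH:4](C)C>>C[C:9](=O)[CH:4](C)C.[O-:1][NH+:2]=[CH2:8]`.

In the reactant an acetyl group sits on O1, O1 is joined to N2, N2 to C8, and C8 to C4, the carbon that carries two methyl groups. C4-C9 forms, while C4-C8 and C9-O1 break. On the right stand a ketone, with the acetyl group on C4, and a nitrone built from C8, N2 and O1. At the transition state the reacting atoms form a ring of five atoms: C4, C8, N2, O1 and C9.

What should such a step cost? The forecaster pictured a shift of C4 from C8 to C9 coupled to a fragmentation. It reasoned that an unactivated carbon-carbon bond had to be broken with no radical or carbanion stabilisation at the migrating carbon. It thought that C9 would receive the migrating group with only weak help from its carbonyl. It expected the leaving oxygen to gain little until the nitrone was well developed. The forecaster concluded that these costs would fix the height of the barrier.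

Where on the path should the transition state lie? The forecaster assumed that bond breaking and bond making would be balanced. The transition state should then lie around the middle of the path. There the new C4-C9 bond was expected to be still long. The C9-O1 bond should be stretched beyond a single bond but not yet severed.

What does the saddle point look like in the calculation? The optimised structure has a single imaginary frequency of 547i cm-1. The new bond ends the path with a C4-C9 distance of 1.53 Å at the product end of the path, and the saddle point holds a C4-C9 distance of 2.13 Å at the transition state. The forecast of 2.10 Å for C4-C9 is 0.03 Å shorter than the calculated value and counts as a hit.

The bond to the leaving oxygen is the next question. The computed path starts from a C9-O1 distance of 1.35 Å at the reactant end of the path and reaches a C9-O1 distance of 1.59 Å at the transition state. The forecast of 1.95 Å for C9-O1 is 0.36 Å longer than the calculated value. The remaining bond, C4-C8, goes from a C4-C8 distance of 1.54 Å at the reactant end of the path to a C4-C8 distance of 2.58 Å at the transition state.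

How far has each bond come at that point? By bond order is meant the Wiberg bond order in the IAO basis, by charge the IAO charge, at B3LYP-D3(BJ)/def2-SVP. The three bonds on the list stand at a C4-C9 bond order of 0.45 at the transition state, a C4-C8 bond order of 0.29 and a C9-O1 bond order of 0.66. On the nitrone side the saddle point has a C8-N2 bond order of 1.49 and an N2-O1 bond order of 1.06. Counted against the two ends of the path, C4-C9 has made 46% of its change in bond order, and C4-C8 has made 70% of its change in bond order. C9-O1 has made 42% of its change in bond order. At the transition state, C4-C8 is further along than C9-O1.

The motion across the saddle point is spread over the same three bonds: C4-C9 makes up 43% of the stretching of the three forming and breaking bonds in the imaginary mode, C4-C8 makes up 31% of the stretching of the three forming and breaking bonds in the imaginary mode, and C9-O1 makes up 27% of the stretching of the three forming and breaking bonds in the imaginary mode. Along the path the bonds change in one stage. On average the three forming and breaking bonds stand at 53% of their change in bond order at the transition state. The blind forecast that the transition state would be central holds: the transition state is central.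

That leaves the energy, and how high the climb is. The level is ωB97M-V/def2-TZVP//B3LYP-D3(BJ)/def2-SVP in the gas phase and the energies are given in electronic energy, unless something else is named; a barrier is counted from the minimum at the reactant end of the path. For the step as a whole the calculation gives a reaction energy of 26.9 kcal/mol in electronic energy between the minima at the two ends of the path at ωB97M-V/def2-TZVP//B3LYP-D3(BJ)/def2-SVP in the gas phase. To reach the saddle point the reactant has to pass a barrier in electronic energy above the minimum at the reactant end of the path at ωB97M-V/def2-TZVP//B3LYP-D3(BJ)/def2-SVP in the gas phase that comes to 99.7 kcal/mol. The blind forecast of 62.0 kcal/mol for the barrier in electronic energy above the minimum at the reactant end of the path at ωB97M-V/def2-TZVP//B3LYP-D3(BJ)/def2-SVP in the gas phase lies 37.7 kcal/mol under the calculated value.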